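`C[N+:2](C)([CH2:4][CH3:9])[CH-:7][c:8]1ccncc1`

Two methyl groups, an ethyl group and an anionic carbon, C7, sit on the cationic nitrogen N2, and C7 also bears one hydrogen and the pyridine ring at C8, as the reaction shows: `C[N+:2](C)([CH2:4][CH3:9])[CH-:7][c:8]1ccncc1>>[CH2:9]=[CH2:4].C[N:2](C)[CH2:7][c:8]1ccncc1`. The step drawn here, read from left to right, is an alpha',beta elimination of a free ammonium ylide over five centres, the ylide carbon taking the beta hydrogen, giving an alkene and a tertiary amine. The ethyl group is joined to N2 through its methylene carbon C4, and its methyl carbon C9 holds H9 and two other hydrogens. The formal charges on N2 and C7 cancel, and the reactant is neutral overall. The ring nitrogen stands opposite C8. H9 passes from C9 to C7: the H9-C7 bond forms and the H9-C9 bond breaks. The C4-N2 bond breaks in the same step, and C9-C4 rises to a double bond, which gives ethene, `[CH2:9]=[CH2:4]`. C7 in the amine `C[N:2](C)[CH2:7][c:8]1ccncc1` is a methylene carbon between N2 and C8, with H9 as its second hydrogen. N2 there is a neutral nitrogen with three carbon substituents, two methyl groups and C7. Every structure stays as optimised in the gas phase; a solvent model changes the energy alone; the zero of every barrier is the reactant at its lowest located minimum; every barrier here is an electronic energy at B3LYP-D3(BJ)/def2-SVP. This step's barrier is 12.1 kcal/mol in the gas phase and 21.3 kcal/mol in a conductor-like polarizable continuum model of acetonitrile: the change of medium shifts the barrier by +9.2 kcal/mol. With 35 steps of this class counted, the barrier shifts by a median of +6.3 kcal/mol, in eight of ten steps by +4.5 kcal/mol to +7.9 kcal/mol; this step is one of the counted; it lies above that span. As for a further step of this class, add 6.3 kcal/mol to its barrier in the gas phase to estimate the one in the conductor-like model of acetonitrile; that estimate has a margin of 1.8 kcal/mol (so far does the span reach from its median); no error of a continuum model is in that margin, only the spread of the shift. With this step's own numbers the rule reads 12.1 kcal/mol plus 6.3 kcal/mol, or 18.4 kcal/mol; the barrier computed in the conductor-like model of acetonitrile is 21.3 kcal/mol, so that 2.9 kcal/mol lies between the two, outside the margin; the barrier in the gas phase, left as it is, lies 9.2 kcal/mol from the value computed in the conductor-like model of acetonitrile. B3LYP-D3(BJ)/def2-SVP puts this step's gas-phase barrier too low: on the same geometries ωB97M-V/def2-TZVP gives 21.8 kcal/mol.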